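The reactant `C=[C:7]1[C-:2](O)[C:1](C)(C)[N@H+:5]1N` holds a four-membered ring made of C1, C2, C7 and N5. C1 carries two methyl groups and is bonded to both C2 and N5. C2 bears a hydroxyl group and the formal negative charge. N5 bears one hydrogen, an amino group and the formal positive charge. C7 lies between C2 and N5 and carries an exocyclic methylene group. The two formal charges therefore sit on ring atoms that are both neighbours of C1.

The product `C=[C:7]([C:2](O)=[C:1](C)C)[NH:5]N` is an open chain with no formal charge. Read against the reactant, N5-C1 breaks, and this opens the ring. C2-C1 rises to a double bond, so that C1 ends as the dimethyl-substituted end of an alkene whose other carbon, C2, keeps the hydroxyl group. N5 stays attached to C7 and keeps its amino group, and C7 keeps its methylene group. C2 and C7 stay joined by a bond drawn single on both sides.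

The saddle point of this ring opening and the minima on both sides of it were optimised at B3LYP-D3(BJ)/def2-SVP in the gas phase; every other level enters as a single point on those structures. Two questions are open. How high is the barrier to breaking one ring bond in this zwitterion? And by how much does that number differ from one level to the next?

As a convention for what comes next, energies are given in electronic energy at B3LYP-D3(BJ)/def2-SVP in the gas phase, unless something else is named, and a barrier is counted from the minimum at the reactant end of the path.

The dispersion term is taken up at the start: at B3LYP-D3(BJ)/def2-SVP, in electronic energy, the D3(BJ) dispersion term moves the barrier, counted from the minimum at the reactant end of the path, by 0.2 kcal/mol, which counts as about the same. Next comes the hybrid meta level with the triple-zeta basis set: in electronic energy in the gas phase, the change from B3LYP-D3(BJ)/def2-SVP to M06-2X/def2-TZVP//B3LYP-D3(BJ)/def2-SVP raises the barrier, counted from the minimum at the reactant end of the path, by 2.9 kcal/mol. For the range-separated level with the same basis set, in electronic energy in the gas phase, the change from B3LYP-D3(BJ)/def2-SVP to ωB97M-V/def2-TZVP//B3LYP-D3(BJ)/def2-SVP raises the barrier, counted from the minimum at the reactant end of the path, by 2.8 kcal/mol.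

The barriers themselves can now be set side by side in the same order of levels: with the saddle point and the minima on both sides kept as optimised at B3LYP-D3(BJ)/def2-SVP, the barrier in electronic energy above the minimum at the reactant end of the path in the gas phase comes to 7.5 kcal/mol at B3LYP-D3(BJ)/def2-SVP, 7.2 kcal/mol at B3LYP/def2-SVP, 10.3 kcal/mol at M06-2X/def2-TZVP and 10.3 kcal/mol at ωB97M-V/def2-TZVP.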